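The question is which bonds change in the step `O(C[CH:1]=[CH2:7])c1c(OC)c(cc([c:4]1)-c1c(c(c2c(cc(cc2o1)O)O)=O)O[C@@H]1O[C@H]([C@@H]([C@@H](O)[C@H]1O)OC(=O)C)C)O>>c1(c2OC[CH:1][CH2:7][c:4]2c(cc1O)-c1oc2c(c(cc(O)c2)O)c(=O)c1O[C@H]1[C@H](O)[C@@H]([C@H]([C@H](C)O1)OC(C)=O)O)OC`, how long the forming bond is at the saddle point and how high the barrier stands.

C4 is the radical carbon of the aryl ring in the reactant. One ring neighbour of C4 bears the fused oxygen heterocycle with its sugar, and the other bears the ether oxygen of the allyl group. That oxygen is joined to a methylene carbon, which is joined to C1, and C1 is double-bonded to the terminal carbon C7. As drawn, the step is an attack of an aryl radical on an allyl group that makes a six-membered ring. C7-C4 forms, and C7-C1 turns into a single bond. The new ring holds C4, its oxygen-bearing neighbour, the ether oxygen, the methylene carbon, C1 and C7.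

The forecaster reasoned that the radical at C4 would be very reactive because its electron would sit in a high-energy orbital with no delocalisation. Trading the alkene pi bond for a strong bond to the aryl carbon should release much energy, and the forecaster concluded that the transition state would be early with a long forming bond. Attack at the unsubstituted terminal carbon should be easy in itself. The forecaster argued that the short tether would make the approach of C7 harder than in an addition with no tether. It thought the ring constraint might make the forming bond slightly shorter than in an addition between two molecules.

The reactant has C7-C1 measuring 1.32 Å at the reactant end. The optimised transition state shows C7-C4 measuring 2.32 Å in the transition structure, beside C7-C1 at 1.34 Å in the transition structure. The guess of 2.30 Å for C7-C4 lay 0.02 Å too short. In the product the calculation returns C7-C4 measuring 1.51 Å at the end of the path, beside C7-C1 measuring 1.48 Å at the product end of the path.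

Now the energies: the measure is gas-phase electronic energy, from the minimum on the reactant side. A neural network potential named OrbMol v2 provided both energies and geometries. This step has a barrier of 8.1 kcal/mol. The blind forecast of 8.0 kcal/mol for the barrier was 0.1 kcal/mol too low. The balance of the step is a reaction energy of -40.3 kcal/mol between the minima at either end. One starting conformer underlies the barrier. The potential mimics ωB97M-V with def2-TZVPD.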